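`CC(=O)C[N+:8]([B-:4](F)(F)[CH2:7][CH:9]=[CH2:1])=[CH2:2]`

Six atoms make up the ring in which the bonds change: C1, C9, C7, B4, N8 and C2. As drawn, they form an open chain whose two ends are C1 and C2. The reaction as drawn is `CC(=O)C[N+:8]([B-:4](F)(F)[CH2:7][CH:9]=[CH2:1])=[CH2:2]>>CC(=O)C[N:8]([B:4](F)F)[CH2:2][CH2:1][CH:9]=[CH2:7]`. As drawn, from left to right, this step is a transfer of the allyl group from boron to the imine carbon within the adduct of an allylborane with an imine, over a ring of six, giving an aminoborane.

In the reactant, B4 carries two fluorine atoms and a formal negative charge. It is bonded to N8, which carries a formal positive charge. N8 also bears a side chain with a ketone group and is joined by a double bond to C2, a methylene end. The remaining substituent on B4 is C7, a methylene carbon bonded to C9, and C9 is joined by a double bond to C1, the terminal methylene of the allyl group.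

Comparing the two sides of the reaction, one bond forms and one breaks: C1-C2 is the new bond, which closes the gap between the two ends of the chain, and C7-B4 breaks. C9-C7 rises to a double bond, and C1-C9 and N8-C2 each drop to a single bond. The allyl group is thus attached through C7 on the left and through C1 on the right, and its attachment moves from boron to C2. On the right, B4 and N8 carry no formal charge, and B4 keeps its two fluorine atoms.

The path can now be followed with numbers. The setting, unless another is named: electronic energy, B3LYP-D3(BJ)/def2-SVP, the gas phase, with a barrier measured from the minimum at the reactant end of the path. Bond orders are Wiberg bond orders in the IAO basis. Along the path the bonds change in one stage. The atoms to look at are C1 and C2, and with them C7 and B4, the pair held by the bond that breaks. Once 4% of the stretch of the path in which the bonds change lies behind, the electronic energy at B3LYP-D3(BJ)/def2-SVP in the gas phase has come to 1.1 kcal/mol above the minimum at the reactant end of the path; C1-C2 measures 2.62 Å (bond order 0.12), C7-B4 measures 1.67 Å (0.79).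

Where does the transition state lie? The transition state lies at 36% of the stretch of the path in which the bonds change. The ring of six at this saddle point is a chair.

How high is the barrier? The calculation gives a barrier of 4.2 kcal/mol above the minimum at the reactant end of the path, in electronic energy at B3LYP-D3(BJ)/def2-SVP in the gas phase. Beside it stands a barrier of 6.8 kcal/mol above the minimum at the reactant end of the path, in electronic energy at ωB97M-V/def2-TZVP//B3LYP-D3(BJ)/def2-SVP in the gas phase.

How far have the bond changes come at the transition state? Judged by how far the bond changes have come at the transition state, 34% on average (under 40% early, over 60% late), the transition state is early; the per cent of the stretch says where it lies on the way, which is another measure. For the atoms C1, C2, C7 and B4, once 36% of the stretch of the path in which the bonds change lies behind, the electronic energy at B3LYP-D3(BJ)/def2-SVP in the gas phase has come to 4.2 kcal/mol above the minimum at the reactant end of the path; C1-C2 measures 2.10 Å (bond order 0.43), C7-B4 measures 1.79 Å (0.61). The path goes on beyond the point at 36% of that stretch: the energy there is still 28.8 kcal/mol above the minimum at the product end of the path. The step has a reaction energy that comes to -24.6 kcal/mol between the minima at the two ends of the path, in electronic energy at B3LYP-D3(BJ)/def2-SVP in the gas phase.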